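At the reactant end of the path stand two separate molecules. One of them, `CC[C:7]#[N+:3][CH2-:6]`, is built on a chain of three atoms: the methylene carbon C6, formally negative, is bonded to N3, formally positive, and N3 is triply bonded to C7, which carries an ethyl group. The other, `c1csc([C:1]#[CH:5])c1`, is a terminal alkyne: C1 and C5 are joined by a triple bond, C1 carries a thiophene ring through the ring carbon next to sulfur, and C5 carries the one alkyne hydrogen. The whole change, as drawn, is `CC[C:7]#[N+:3][CH2-:6].c1csc([C:1]#[CH:5])c1>>CC[C:7]1=[N:3][CH2:6][CH:5]=[C:1]1c1cccs1`. As drawn, from left to right, this step is a 1,3-dipolar cycloaddition of a nitrile ylide to an alkyne.

Reading the two sides atom by atom shows what has to happen. Two bonds form, C7-C1 and C6-C5. The drawn product holds a new five-membered ring that contains one nitrogen atom. In that ring C7 bears the ethyl group, C1 bears the thiophene ring, C5 bears one hydrogen and C6 bears two. C1-C5 is drawn triple on the reactant side and double on the product side, and N3 is drawn with a double bond to C7 in the product. The formal charges on N3 and C6 are gone from the drawing of the product.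

Unless something else is named, barriers are counted from the complex of the two partners and given in electronic energy, in the gas phase, at B3LYP-D3(BJ)/def2-SVP. Bond orders are Wiberg bond orders in the IAO basis. Three things stay open from the drawings: the place of the transition state on the path, its height, and the progress of the forming bonds there. The path can now be followed toward the product end.

Where along the stretch of changing bonds does the transition state lie? 27% of the stretch of the path in which the bonds change lies before the transition state. The atoms to look at are C7 facing C1 and C6 facing C5. 27% of the way along the stretch of the path in which the bonds change, the electronic energy at B3LYP-D3(BJ)/def2-SVP in the gas phase lies 10.5 kcal/mol above the complex of the two partners; C7-C1 measures 2.50 Å (bond order 0.16), C6-C5 measures 2.47 Å (0.22). How high is the climb to the saddle point? The computed climb comes out as a barrier of 10.5 kcal/mol above the complex of the two partners, in electronic energy at B3LYP-D3(BJ)/def2-SVP in the gas phase, and beside it stands a barrier of 11.8 kcal/mol above the complex of the two partners, in electronic energy at ωB97M-V/def2-TZVP//B3LYP-D3(BJ)/def2-SVP in the gas phase. How far have the two forming bonds come at the transition state? At the transition state the two forming bonds stand, on average, at 18% of their change in bond order; under 40% counts as early and over 60% as late, so it is early; the per cent of the stretch measures something else, the place on the way. The path has a single stage.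

The same two pairs of atoms, C7 with C1 and C6 with C5, come into view once more further along the path. 77% of the way along the stretch of the path in which the bonds change, the electronic energy at B3LYP-D3(BJ)/def2-SVP in the gas phase lies 38.1 kcal/mol below the complex of the two partners; C7-C1 measures 1.96 Å (bond order 0.74), C6-C5 measures 1.73 Å (0.91). From the point at 77% of that stretch the energy has 48.2 kcal/mol yet to fall to the minimum at the product end of the path. The calculation gives a -86.3 kcal/mol reaction energy between the minima at the two ends of the path, in electronic energy at B3LYP-D3(BJ)/def2-SVP in the gas phase.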